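`CC[S@@:4](=[O:1])[S:3][CH3:6]`

The ring in which the bonds change has five atoms: H6, O1, S4, S3 and C6. It can be traced in the ethyl member, `CC[S@@:4](=[O:1])[S:3][CH3:6]>>CC[S:4][OH:1].[S:3]=[CH2:6]`, and in the cyanomethyl member, `N#CC[S@:4]([S:3][CH3:6])=[O:1]>>[CH2:6]=[S:3].N#CC[S:4][OH:1]`. Inside that ring H6-O1 forms, H6-C6 breaks and S3-S4 breaks, in the same step. Around the ring, S4-O1 drops to a single bond and C6-S3 rises to a double bond, and two molecules leave: in the ethyl member these are `CCSO` and `C=S`.

What separates the two reactions? One group on S4: ethyl in `CC[S@@:4](=[O:1])[S:3][CH3:6]` and cyanomethyl in `[CH3:6][S:3][S@:4](=[O:1])CC#N`. S4 is a ring atom and loses the bond S3-S4. The group stands directly on an atom that loses a bond, and its own atoms stay outside the ring. The oxygen on S4 and the methyl group on S3, which gives up H6, stand in both reactants.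

Three questions are open. Does the change of group alter the barrier? Does it touch the bonds in the ring? Does it touch the energy between the two sides of the reaction?

The barrier comes before the rest. Energies are given in electronic energy at ωB97M-V/def2-TZVP//B3LYP-D3(BJ)/def2-SVP in the gas phase, unless something else is named, and a barrier is counted from the reactant at its lowest located minimum. In the calculation, going from the cyanomethyl member to the ethyl member lowers the barrier in electronic energy above the reactant at its lowest located minimum at ωB97M-V/def2-TZVP//B3LYP-D3(BJ)/def2-SVP in the gas phase by 1.4 kcal/mol, from 29.5 kcal/mol to 28.1 kcal/mol.

How far has each bond come at the transition state? Bond orders are Wiberg bond orders in the IAO basis and charges are IAO charges, at B3LYP-D3(BJ)/def2-SVP. S3-S4 is the bond on S4, the atom with the group. H6-C6 and H6-O1 meet at H6, and these two are the pair to look at in the ethyl member: at the transition state of the ethyl member, H6-C6 and H6-O1 are about equally far along. In the cyanomethyl member the answer takes in S3-S4 as well: at the transition state of the cyanomethyl member, H6-O1, H6-C6 and S3-S4 are about equally far along.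

Where on the path does each transition state stand? The transition state is central in both members.

What of S4 itself, the atom that carries the group? The charge on S4 at the transition state of the ethyl member, 0.65 e, is more negative than that at the transition state of the cyanomethyl member, 0.69 e. The other ring atoms and the evenness of the bond changes remain to be looked at. The two members are about the same in the mean share of their change in bond order that the three forming and breaking bonds have made, the charge on H6, the charge on C6, the charge on S3, the charge on O1 and the synchronicity, all at the transition state.

Where does the step end? One reactant stands on the left of each reaction and two separate molecules on the right: the reaction energy in electronic energy between the separate, relaxed molecules of the two sides at ωB97M-V/def2-TZVP//B3LYP-D3(BJ)/def2-SVP in the gas phase for the ethyl member, 25.8 kcal/mol, is higher than that for the cyanomethyl member, 23.4 kcal/mol.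

A last question concerns the level used for the geometries: how do the two barriers stand there? The barrier in electronic energy above the reactant at its lowest located minimum at B3LYP-D3(BJ)/def2-SVP in the gas phase for the ethyl member, 17.5 kcal/mol, is lower than that for the cyanomethyl member, 18.9 kcal/mol.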